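`Br[c:2]1o[cH:1][cH:3][cH:9]1.C[C:8](C=O)=[CH2:7]`

Let us start with the bonds. C2-C8 forms and C1-C7 forms. Those are the two new bonds between the furan `Br[c:2]1[cH:9][cH:3][cH:1]o1` and the enal `[CH2:7]=[C:8](C)C=O`. Inside the furan, C2-C9 drops to a single bond and C3-C1 drops to a single bond, while C9-C3 rises to a double bond. In the enal, C8-C7 drops to a single bond. We write the whole thing out with labels as `Br[c:2]1o[cH:1][cH:3][cH:9]1.C[C:8](C=O)=[CH2:7]>>C[C@@:8]1(C=O)[C@:2]2(Br)O[C@@H:1]([CH:3]=[CH:9]2)[CH2:7]1`. C2 carries the bromine, and C8 carries both the methyl and the aldehyde group, so the product `C[C@]1(C=O)C[C@@H]2C=C[C@@]1(Br)O2` has two carbons next to each other with four non-hydrogen neighbours each. At the saddle point the reacting atoms form a ring of six, the arrangement is exo, and the enal is s-cis.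

Now, what do we mean when we say the barrier of this step? How high is it, from where do we count, and how does the number move when the method or the medium is changed? We need a convention before any energy goes on the board: barriers are counted from the separated molecules; unless something else is named they are given in electronic energy, in the gas phase, at ωB97M-V/def2-TZVP//B3LYP-D3(BJ)/def2-SVP.

With that settled, the calculation gives a barrier in electronic energy above the separated molecules at ωB97M-V/def2-TZVP//B3LYP-D3(BJ)/def2-SVP in the gas phase that comes to 22.7 kcal/mol.

What if we count from somewhere else? The two partners can meet in a complex ahead of the saddle point, and from that zero we find a barrier in electronic energy above the complex of the two partners at ωB97M-V/def2-TZVP//B3LYP-D3(BJ)/def2-SVP in the gas phase that comes to 24.7 kcal/mol. How far apart do the two zeros lie at the level of the geometries? There, counted from the complex of the two partners the barrier in electronic energy at B3LYP-D3(BJ)/def2-SVP in the gas phase is 4.1 kcal/mol higher than counted from the separated molecules. The depth of the complex is no sharp number here: in a double-zeta basis close partners borrow each other's basis functions, and that lowers both the complex and the transition state by a few kcal/mol against the separated molecules.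

Next question: same geometries, other methods, what comes out? Side by side, keeping the structures of the saddle point and of the minima on both sides as B3LYP-D3(BJ)/def2-SVP gave them, the barrier in electronic energy above the separated molecules in the gas phase is 16.8 kcal/mol at B3LYP-D3(BJ)/def2-SVP, 20.5 kcal/mol at B3LYP-D3(BJ)/def2-TZVP, 19.0 kcal/mol at M06-2X/6-31G(d), 23.7 kcal/mol at ωB97X-D/def2-TZVP and 22.7 kcal/mol at ωB97M-V/def2-TZVP. We can also write these as shifts against the method that made the geometries. For the triple-zeta basis, set against B3LYP-D3(BJ)/def2-SVP, B3LYP-D3(BJ)/def2-TZVP//B3LYP-D3(BJ)/def2-SVP raises the barrier, counted from the separated molecules, by 3.7 kcal/mol, both in electronic energy in the gas phase. Then, set against B3LYP-D3(BJ)/def2-SVP, M06-2X/6-31G(d)//B3LYP-D3(BJ)/def2-SVP raises the barrier, counted from the separated molecules, by 2.2 kcal/mol, both in electronic energy in the gas phase. And, set against B3LYP-D3(BJ)/def2-SVP, ωB97X-D/def2-TZVP//B3LYP-D3(BJ)/def2-SVP raises the barrier, counted from the separated molecules, by 7.0 kcal/mol, both in electronic energy in the gas phase.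

The medium comes at the end. What does a continuum around the molecules do to the number? For the polar solvent, going from the gas phase to a conductor-like polarizable continuum model of acetonitrile at B3LYP-D3(BJ)/def2-SVP, in electronic energy, lowers the barrier, counted from the separated molecules, by 2.0 kcal/mol. With the other model of it, going from the gas phase to the SMD (solvation model based on density) continuum model of acetonitrile at B3LYP-D3(BJ)/def2-SVP, in electronic energy, lowers the barrier, counted from the separated molecules, by 2.3 kcal/mol. For toluene, going from the gas phase to a conductor-like polarizable continuum model of toluene at B3LYP-D3(BJ)/def2-SVP, in electronic energy, moves the barrier, counted from the separated molecules, by 1.0 kcal/mol, which counts as about the same. And finally, going from the gas phase to the SMD (solvation model based on density) continuum model of toluene at B3LYP-D3(BJ)/def2-SVP, in electronic energy, moves the barrier, counted from the separated molecules, by 0.9 kcal/mol, which counts as about the same.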